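`O=[C:2]1[CH2:4][CH:5]=[C:3](c2ncco2)[C@H:6](c2ccccc2)[O:7]1>>O=[C:2]=[O:7].c1ccc(/[CH:6]=[C:3](/c2ncco2)[CH:5]=[CH2:4])cc1`

`O=[C:2]1[CH2:4][CH:5]=[C:3](Cl)[C@H:6](c2ccccc2)[O:7]1>>O=[C:2]=[O:7].Cl/[C:3]([CH:5]=[CH2:4])=[CH:6]/c1ccccc1`

The pair shown is made of two reactions of a single class: from left to right as drawn, a retro-hetero-Diels-Alder loss of carbon dioxide from a 3,6-dihydro-2-pyranone to a diene each time.

The single change between the two structures is the group on C3: an oxazol-2-yl ring in the oxazol-2-yl member, a chlorine atom in the chloro member. On the left-hand side of each reaction stands one molecule built on a six-membered ring. That ring runs C2, C4, C5, C3, C6, O7, and C2 carries the carbonyl oxygen. On the right-hand side stand two molecules: carbon dioxide, which holds C2, O7 and the carbonyl oxygen, and an open-chain diene, which holds C4, C5, C3 and C6 in that order. In both members the same two ring bonds are gone, C4-C2 and C6-O7, and the ring is open. No link appears between atoms that were unconnected on the left-hand side. C4-C5 rises to a double bond, C3-C6 rises to a double bond, and O7-C2 rises to a double bond. C5-C3 drops to a single bond. On the left-hand side the changed group sits on C3, a ring atom with two bonds that change order, and it sits next to C6, one end of the broken C6-O7 bond. On the right-hand side the group sits on C3 as an inner carbon of the diene, double-bonded to C6 and single-bonded to C5.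

Two reaction energies within 1.0 kcal/mol of each other are too close to call; otherwise the more negative one is named as the lower; only the level changes; the reaction energies stay electronic and in the gas phase; one definition serves both members: right-hand side less left-hand side, taken between the separate, relaxed molecules of the two sides; the same structures, those optimised at B3LYP-D3(BJ)/def2-SVP, are used at both levels.

At M06-2X/def2-TZVP the reaction energy of the oxazol-2-yl member is 3.7 kcal/mol and that of the chloro member -0.6 kcal/mol: a difference of 4.3 kcal/mol, and the chloro member lies lower.

Taken at ωB97M-V/def2-TZVP, the reaction energy is 5.0 kcal/mol in the oxazol-2-yl member's case and 0.8 kcal/mol in the chloro member's; the chloro member's reaction energy is the lower of the two, by 4.2 kcal/mol.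

The difference, the chloro member's reaction energy less the oxazol-2-yl member's, is itself a reaction energy: that of a formal exchange, the chloro member's reaction run forwards and the oxazol-2-yl member's run backwards.

Putting ωB97M-V/def2-TZVP in place of M06-2X/def2-TZVP shifts the oxazol-2-yl member's reaction energy by +1.3 kcal/mol and the chloro member's by +1.4 kcal/mol; the difference reads -4.3 kcal/mol at M06-2X/def2-TZVP and -4.2 kcal/mol at ωB97M-V/def2-TZVP and so changes by 0.1 kcal/mol.

Within the class (387 counted pairs from 306 reactions), the median shift of a reaction energy is 0.3 kcal/mol in size, the median change of a difference 0.3 kcal/mol; eight in ten differences change by 0.6 kcal/mol or less; a lower member can be named at M06-2X/def2-TZVP in 272 pairs: at ωB97M-V/def2-TZVP the same member is lower in 255, the other in none, and the call is too close in 17; this pair is part of that count.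

If a further pair from the class is to be judged, the difference at ωB97M-V/def2-TZVP can be put equal to the one at M06-2X/def2-TZVP, a rule that is off by 0.6 kcal/mol or less eight times out of ten; the lower member stays the lower in 255 of 272 pairs that can be ranked; for a single reaction energy the median shift, 0.3 kcal/mol, is not above the 0.3 kcal/mol by which a difference changes; whether either level is right in itself, these counts do not say.

The rule, applied to this pair, misses by 0.1 kcal/mol, within the 0.6 kcal/mol allowed; and the chloro member keeps the lower reaction energy from M06-2X/def2-TZVP to ωB97M-V/def2-TZVP.

How often such an estimate holds was counted on some computed cases of the class; for further cases it may hold less often.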